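`CC(=O)[N-:2]/[N+:5](C)=[N:8]/C(F)F.FC(F)(F)[C:7]#[CH:4]>>CC(=O)[N:2]1[N:5](C)[N:8](C(F)F)[C:7](C(F)(F)F)=[CH:4]1`

`CC(=O)[N-:2]/[N+:5](C)=[N:8]/C(F)(F)F.FC(F)(F)[C:7]#[CH:4]>>CC(=O)[N:2]1[N:5](C)[N:8](C(F)(F)F)[C:7](C(F)(F)F)=[CH:4]1`

Read from left to right, both reactions drawn here are of one class: each is a 1,3-dipolar cycloaddition of an azimine to an alkyne.

The single change between the two structures lies on N8: the difluoromethyl member carries a difluoromethyl group there, and the trifluoromethyl member carries a trifluoromethyl group, with a fluorine atom where the difluoromethyl group has a hydrogen atom. All other parts of the drawings are common to both members. The azimine is an open chain of three nitrogen atoms. Its end atom N2 bears an acetyl group and the formal negative charge; the middle atom N5 bears a methyl group and the formal positive charge; the other end atom, N8, is joined to N5 by a double bond. The alkyne partner is the same molecule in both reactions, a terminal alkyne whose C4 bears a hydrogen atom and whose C7 bears a trifluoromethyl group. Two bonds form, N8-C7 and N2-C4, and as drawn no bond breaks. N8-N5 drops to a single bond, and C7-C4 drops to a double bond. The changed group sits directly on N8, an atom that gains a bond. The products are neutral rings of five atoms, closed through N2, N5, N8, C7 and C4, with the acetyl, methyl and trifluoromethyl groups on N2, N5 and C7 and each member's own group on N8.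

Either member's barrier starts from the separated molecules; no lower barrier is named where the two lie within 1.0 kcal/mol; no structure is optimised anew in the solvent model: the geometries are the gas-phase ones; electronic energy and the level B3LYP-D3(BJ)/def2-SVP hold for every barrier here.

For the difluoromethyl member the barrier in the gas phase is 3.8 kcal/mol, for the trifluoromethyl member it is 5.6 kcal/mol: the two lie 1.8 kcal/mol apart, and the difluoromethyl member has the lower barrier.

The difluoromethyl member's barrier stands at 4.9 kcal/mol and the trifluoromethyl member's at 7.1 kcal/mol in a conductor-like polarizable continuum model of toluene: the difluoromethyl member has the lower one, by 2.2 kcal/mol.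

Set against the gas phase, the conductor-like model of toluene moves the difluoromethyl member's barrier by +1.1 kcal/mol and the trifluoromethyl member's by +1.5 kcal/mol; the trifluoromethyl member's barrier less the difluoromethyl member's makes a gap of +1.8 kcal/mol before the change and of +2.2 kcal/mol after, a move of 0.4 kcal/mol.

With 532 pairs of 359 reactions of this class counted, the median size of a barrier's move is 2.0 kcal/mol, that of a gap's move 0.6 kcal/mol; 1.2 kcal/mol or less holds for eight of ten gaps; 355 of the pairs have a gap that is called in the gas phase: in the conductor-like model of toluene the order is kept in 325 of these, turned round in 2 and too close to call in 28; this pair is among those counted.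

When a further pair of the class is taken up, the gap in the conductor-like model of toluene is usually found within 1.2 kcal/mol of the gap in the gas phase; the barriers themselves move at least twice as far: 2.0 kcal/mol in the median against 0.6 kcal/mol; these numbers leave aside how near the continuum model comes to the truth.

This pair's gap moves by 0.4 kcal/mol, within the 1.2 kcal/mol that eight of ten keep; the pair's order holds: the difluoromethyl member has the lower barrier in the gas phase and in the conductor-like model of toluene.

How often such an estimate holds was counted on some computed cases of the class; for further cases it may hold less often.

On the same geometries the more reliable ωB97M-V/def2-TZVP gives gas-phase barriers of 10.8 kcal/mol for the difluoromethyl member and 11.6 kcal/mol for the trifluoromethyl member. By those values the two barriers are too close to rank.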